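`[Pd+:4]([c:3]1c(F)cc(F)cc1OCC(=O)N(Cc1oc(N)nn1)Cc1cnc(C#N)cc1)(<-[OH:5][B-:6](O)(O)[c:1]1sccc1)<-[P:2](C)(C)c1ccccc1`

Next to Pd4 sit a difluorophenyl ring through C3, a phosphine through P2 and a boronate through its oxygen O5. Look at the step: `[Pd+:4]([c:3]1c(F)cc(F)cc1OCC(=O)N(Cc1oc(N)nn1)Cc1cnc(C#N)cc1)(<-[OH:5][B-:6](O)(O)[c:1]1sccc1)<-[P:2](C)(C)c1ccccc1>>[Pd:4]([c:1]1cccs1)(<-[OH:5][B:6](O)O)([c:3]1c(F)cc(cc1OCC(N(Cc1ccc(C#N)nc1)Cc1oc(N)nn1)=O)F)<-[P:2](C)(c1ccccc1)C` What is that phosphine? P2 belongs to dimethylphenylphosphine. The ring at C3 also carries an ether side chain ending in an amide, whose nitrogen holds an aminooxadiazole and a cyanopyridine, each through a methylene. On B6 you find O5, further hydroxy groups and a thienyl ring attached through C1. What kind of step is this? The step is the transmetalation of an aryl boronate to palladium. Pd4-C1 forms and C1-B6 breaks. The drawing leaves it out, but C1 bridges B6 and Pd4 from the start. The source of energies and coordinates is OrbMol v2, which is a neural network potential.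

The forecaster read the starting complex as a cationic palladium centre holding a borate through O5, a gas-phase ion pair with opposite charges side by side. The electron-rich thienyl ring already leaned on Pd4, so the forecaster judged that much of the reorganisation was done and that C1 had only to slide from a loose contact into a true sigma bond. The nucleophilic alpha carbon and the donating boron argued for a modest barrier, while the entry of C1 opposite the strongly donating phosphine and the crowded difluoroaryl neighbour pushed it up somewhat. The forecaster pictured a saddle point built as a ring of palladium, oxygen, boron and carbon, reached early to midway, with the forming bond still longer than its final value. For the end, the forecaster counted the lost charge separation, the new palladium-carbon bond and the boron regaining planar conjugation with its oxygens as gains, with the lost carbon-boron bond offsetting part of them. That balance pointed to a moderately exothermic step.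

Now the calculation. The potential was fitted to ωB97M-V with def2-TZVPD. What happens at the metal as the ring moves in? Around Pd4, C1 faces P2 and O5 faces C3 in the transition structure. Pd4-C1 moves from 2.35 Å through 2.22 Å in the transition state to 2.06 Å. At the start the angle C1-Pd4-O5 is 67°, at the transition state 74°, at the end 90°. The angle C3-Pd4-O5 passes from 178° through 174° in the transition state to 177°. And at boron? C1-B6 is 1.65 Å at the start and 1.86 Å at the saddle. B6-O5 moves from 1.52 Å through 1.50 Å in the transition state to 1.40 Å. And the phosphine? At the start Pd4-P2 is 2.23 Å, at the transition state 2.24 Å, at the end 2.32 Å. Energies are gas-phase electronic energy, measured from the starting form. The step crosses an 11.9 kcal/mol barrier. A single starting conformer stands behind the barrier. The second minimum sits 8.1 kcal/mol below the first. You read off 20.0 kcal/mol for the reverse step. Only this step of the coupling was computed, starting from the bound boronate. How did the forecast fare? The guess for the barrier, 9.0 kcal/mol, ended up 2.9 kcal/mol too low. The guess for the end minus the start, -14.0 kcal/mol, lay 5.9 kcal/mol too low. The forecast of 2.22 Å for the forming bond at the saddle point met the computed value. The forecast of 1.90 Å for the breaking bond at the transition state proved 0.04 Å too long.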